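`COC[N:2]=[N+:3]=[N-:6].c1cc(C[C:5]#[CH:9])co1>>COC[n:2]1[n:3][n:6][cH:9][c:5]1Cc1ccoc1`

`COC[N:2]=[N+:3]=[N-:6].FC(F)(F)OC[C:5]#[CH:9]>>COC[n:2]1[n:3][n:6][cH:9][c:5]1COC(F)(F)F`

Read from left to right, both reactions drawn here are of one class: each is a 1,3-dipolar cycloaddition of an azide to an alkyne.

Swap one group and the 3-furyl member becomes the trifluoromethoxy member: the 3-furyl group, a five-membered ring of four carbons and one oxygen, gives way to the trifluoromethoxy group, an oxygen carrying a carbon with three fluorines. Everything else in the two drawings is the same. The azide in both is methoxymethyl azide: a methyl on oxygen, then a methylene, then the chain of three nitrogens, with N2 on the methylene, N3 in the middle and N6 at the free end. The alkyne in both is a terminal one: C9 carries the hydrogen and C5 carries a methylene. That methylene holds the changed group. The group therefore stands on neither reacting carbon but on an atom next to one; the methylene is the atom next to C5, and the group is one atom further off. In each member N2-C5 forms and N6-C9 forms, and no bond is drawn as breaking. The products are triazoles, five-membered rings of N2, N3, N6, C9 and C5. N2 carries the methoxymethyl group, C9 its hydrogen, and C5 the methylene with the changed group.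

A gap is called only where it is larger than 1.0 kcal/mol; the zero of both barriers is the separated molecules; every barrier below is an electronic energy in the gas phase; both levels are asked on one set of geometries, optimised at B3LYP-D3(BJ)/def2-SVP.

For the 3-furyl member the barrier at B3LYP-D3(BJ)/def2-SVP is 11.5 kcal/mol, for the trifluoromethoxy member it is 9.5 kcal/mol; between the two lies a gap of 2.0 kcal/mol, the trifluoromethoxy member being the lower.

The 3-furyl member's barrier stands at 17.9 kcal/mol and the trifluoromethoxy member's at 16.7 kcal/mol at ωB97M-V/def2-TZVP: the two lie 1.2 kcal/mol apart, and the trifluoromethoxy member has the lower barrier.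

From B3LYP-D3(BJ)/def2-SVP to ωB97M-V/def2-TZVP the 3-furyl member's barrier moves by +6.4 kcal/mol and the trifluoromethoxy member's by +7.2 kcal/mol; the gap between the two, counted as the trifluoromethoxy member's barrier less the 3-furyl member's, changes from -2.0 kcal/mol to -1.2 kcal/mol, by 0.8 kcal/mol.

Among 420 counted pairs that 327 reactions of the class form, 6.0 kcal/mol is the median size of a barrier's move and 0.4 kcal/mol that of a gap's; eight of ten gaps move by 0.7 kcal/mol or less; where the gap is called at B3LYP-D3(BJ)/def2-SVP, in 226 pairs, the order holds at ωB97M-V/def2-TZVP in 192, turns in 1 and is too close to call in 33; this pair is among those counted.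

When a further pair of the class is taken up, the gap at B3LYP-D3(BJ)/def2-SVP stands for the gap at ωB97M-V/def2-TZVP, give or take 0.7 kcal/mol in eight cases of ten; against a gap's 0.4 kcal/mol, a barrier's own median move is 6.0 kcal/mol: twice as much or more; these numbers leave aside how near either level comes to the truth.

Worked on this pair: a move of 0.8 kcal/mol, beyond the 0.7 kcal/mol that eight of ten keep; and the order stands: the lower barrier is the trifluoromethoxy member's at B3LYP-D3(BJ)/def2-SVP and at ωB97M-V/def2-TZVP.

How often such an estimate holds was counted on some computed cases of the class; for further cases it may hold less often.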